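`C=C(C)[S:4]C.C[C:3](=[O:7])[O:2][OH:9]`

The sulfur S4 of `C=C(C)[S:4]C` carries two carbon groups: a methyl group and an alkenyl carbon, which in turn bears a second methyl group and a terminal methylene through a double bond. As drawn, S4 has no oxygen on it, and the carbon-carbon double bond begins one atom away from it. The partner, `C[C:3](=[O:7])[O:2][OH:9]`, is peracetic acid: C3 carries a methyl group, a double bond to O7 and a single bond to O2, O2 is joined to O9, and O9 bears H9.

The step as drawn is `C=C(C)[S:4]C.C[C:3](=[O:7])[O:2][OH:9]>>C=C(C)[S@:4](C)=[O:9].C[C:3]([OH:7])=[O:2]`.

The step drawn here, read from left to right, is an oxidation of a sulfide or thiophene at sulfur by a peracid.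

Two bonds form and two break. S4-O9 forms, which puts the outer peroxide oxygen on sulfur, and O9-O2 breaks, which parts that oxygen from the peracid. O9-H9 breaks as well, and H9-O7 forms, so the hydrogen passes from O9 to the carbonyl oxygen O7 within the same step. Two further bonds change order: O2-C3 rises to a double bond and C3-O7 drops to a single bond. The methyl group on C3 and both carbon groups on S4 stay attached throughout, and the carbon-carbon double bond is untouched in the step as drawn. New at S4 is the oxygen O9, drawn with a double bond, and the sulfur now stands with a defined configuration among its three different groups. The peracid has become acetic acid.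

Geometries from B3LYP-D3(BJ)/def2-SVP; on them electronic energies in the gas phase, barriers from the separated molecules. The barrier of this step: 8.4 kcal/mol at B3LYP/def2-SVP; 4.6 kcal/mol at B3LYP-D3(BJ)/def2-SVP; the move, -3.8 kcal/mol. The 68 steps of its class computed alike show -3.8 kcal/mol in the median for that change, eight of ten between -5.6 kcal/mol and -3.2 kcal/mol: this step lies inside that span. A next step of this class computed alike: its barrier at B3LYP/def2-SVP plus the class's median, give or take 1.8 kcal/mol, is what to expect at B3LYP-D3(BJ)/def2-SVP: it held in eight of ten or more of these steps. On this step itself 8.4 kcal/mol with the median added gives 4.6 kcal/mol, 0.0 kcal/mol from the 4.6 kcal/mol at B3LYP-D3(BJ)/def2-SVP: within that allowance; taken as it is, the barrier at B3LYP/def2-SVP misses that at B3LYP-D3(BJ)/def2-SVP by 3.8 kcal/mol; this step is one of the 68 steps counted.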